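`O=[C:2]1[CH2:9][CH:3]=[CH:8][C@H:1](c2ccccn2)[O:7]1>>O=[C:2]=[O:7].c1ccc(/[CH:1]=[CH:8]/[CH:3]=[CH2:9])nc1`

`O=[C:2]1[CH2:9][CH:3]=[CH:8][C@H:1](C2CCCC2)[O:7]1>>O=[C:2]=[O:7].C1CCC(/[CH:1]=[CH:8]/[CH:3]=[CH2:9])C1`

Taken from left to right as drawn, the one reaction is a retro-hetero-Diels-Alder loss of carbon dioxide from a 3,6-dihydro-2-pyranone to a diene and so is the other.

One group is swapped between the two drawings: the 2-pyridyl member carries a pyridine ring on C1, joined through the ring carbon beside the ring nitrogen, and the cyclopentyl member carries a saturated five-membered carbon ring there, joined through one of its carbons. On the left-hand side of each reaction stands a single molecule, a six-membered ring ester whose ring runs C1, O7, C2, C9, C3, C8 and back to C1; C2 bears the carbonyl oxygen, C9 is a methylene, and C3 and C8 share the ring double bond. On the right-hand side stand two molecules: carbon dioxide, made up of C2, O7 and the carbonyl oxygen, and an open-chain diene running C1, C8, C3, C9, with C9 as its methylene end. In both reactions, C9-C2 breaks and C1-O7 breaks. O7-C2 rises to a double bond. C8-C1 rises to a double bond, C9-C3 rises to a double bond, and C3-C8 drops to a single bond. The changed group sits directly on C1, an atom whose bonds change: on the left-hand side on the ring carbon bound to O7, on the right-hand side on the end of the diene.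

Structures are not part of the comparison: reactants and products are those of B3LYP-D3(BJ)/def2-SVP, and so are the harmonic frequencies; which member has the lower, that is the more negative, reaction energy is said only for differences above 1.0 kcal/mol; either member's reaction energy is a difference between the separate, relaxed molecules of the two sides: right-hand side less left-hand side; only the kind of energy changes; level and medium stay B3LYP-D3(BJ)/def2-SVP and the gas phase; the conditions behind a free energy are an ideal gas at 1 atm for each molecule, and 298.15 K; where one molecule becomes two, vibration is traded for the free motion of a further molecule, and the entropy so gained puts the reaction energy in free energy below the electronic one.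

The 2-pyridyl member has a reaction energy of -2.9 kcal/mol in electronic energy, the cyclopentyl member one of 3.7 kcal/mol; the two differ by 6.6 kcal/mol, with the 2-pyridyl member the lower.

The reaction energies in free energy are -16.5 kcal/mol (the 2-pyridyl member) and -12.7 kcal/mol (the cyclopentyl member): the 2-pyridyl member is lower in reaction energy by 3.8 kcal/mol.

Subtracting the 2-pyridyl member's reaction energy from the cyclopentyl member's gives the energy of a formal exchange: the cyclopentyl member's reaction forwards, the 2-pyridyl member's backwards.

From electronic energy to free energy, -13.6 kcal/mol is the shift of the 2-pyridyl member's reaction energy and -16.4 kcal/mol that of the cyclopentyl member's; with its sign, the difference is +6.6 kcal/mol before and +3.8 kcal/mol after the change, 2.8 kcal/mol apart.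

From 247 reactions of this class 300 pairs were formed and counted: by size, reaction energies shift by 14.4 kcal/mol in the median and differences change by 0.5 kcal/mol; eight in ten differences change by no more than 1.2 kcal/mol; ranking is possible in electronic energy for 215 pairs: in free energy the ranking comes out the same in 176, opposite in 1, too close to call in 38; this pair is part of that count.

Given a further pair from this class, carry the difference in electronic energy over unchanged; eight times out of ten the difference in free energy lies within 1.2 kcal/mol of that; of the 215 ranked pairs the ranking survives in 176; single reaction energies are shifted at least twice as much, 14.4 kcal/mol against 0.5 kcal/mol in the median; the counts compare one setting with the other and give no verdict on the harmonic treatment.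

In this pair the difference changes by 2.8 kcal/mol, outside the rule's 1.2 kcal/mol; the ranking is the same both times: the 2-pyridyl member lies lower in electronic energy and in free energy.

How often such an estimate holds was counted on some computed cases of the class; for further cases it may hold less often.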